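`[CH2:6]=[S+:1][O-:5].CC(C)C(=O)[CH:4]=[CH2:8]`

On the sulfine side of the reaction, the methylene carbon C6 bears two hydrogens and a double bond to S1; S1 carries a formal positive charge and a single bond to O5, which carries a formal negative charge. On the alkene side, C4 bears one hydrogen and the carbonyl carbon of a ketone, and C8 is a terminal methylene group, double-bonded to C4. The reaction as drawn is `[CH2:6]=[S+:1][O-:5].CC(C)C(=O)[CH:4]=[CH2:8]>>CC(C)C(=O)[C@@H:4]1[CH2:6][S:1][O:5][CH2:8]1`. As drawn, from left to right, this step is a 1,3-dipolar cycloaddition of a sulfine (a thiocarbonyl oxide) to an alkene. The sulfine `[CH2:6]=[S+:1][O-:5]` is an open chain of three heavy atoms, C6, S1 and O5, with nothing on it beyond the two hydrogens of C6. The alkene `[CH2:8]=[CH:4]C(=O)C(C)C` is a vinyl ketone: the acyl group stands on C4, while C8 has no substituent. An isopropyl group sits on the carbonyl carbon, one atom removed from C4, and neither it nor the carbonyl group takes part in any bond change as drawn. Two bonds form: C6-C4 joins the methylene end of the sulfine to the acyl-bearing alkene carbon, and O5-C8 joins the oxygen end to the terminal methylene carbon. C6-S1 drops to a single bond, and C4-C8 drops to a single bond. The product `CC(C)C(=O)[C@H:4]1[CH2:8][O:5][S:1][CH2:6]1` holds a new five-membered ring, with S1 and O5 now formally neutral and bonded to each other, S1 also bearing C6 and O5 also bearing C8, and with the acyl group on C4, now a stereocentre.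
Counted from the separated molecules: electronic energies, gas phase, geometries from B3LYP-D3(BJ)/def2-SVP throughout. The transition state computed for this step is the exo one. At B3LYP-D3(BJ)/def2-SVP this step's barrier is 6.4 kcal/mol, at B3LYP-D3(BJ)/def2-TZVP 14.3 kcal/mol: a move by +7.9 kcal/mol. Its class, 423 steps computed alike, has a median of +9.3 kcal/mol for that change, with eight of ten from +7.8 kcal/mol to +11.0 kcal/mol: this step lies inside that span. Add the class's median to a barrier at B3LYP-D3(BJ)/def2-SVP: in eight of ten or more of these steps the sum lay within 1.7 kcal/mol of the barrier at B3LYP-D3(BJ)/def2-TZVP; on a next step of the class allow for as much. This step's own sum, 15.7 kcal/mol, misses its barrier at B3LYP-D3(BJ)/def2-TZVP by 1.4 kcal/mol: within the allowance.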